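In `CC1(C)CC(=O)[N-:7][N+:6]1=[CH2:1].[CH2:9]=[O:3]>>CC1(C)CC(=O)[N:7]2[N:6]1[CH2:1][CH2:9][O:3]2`, the methylene carbon C1 is joined by a double bond to N6, which carries the positive charge. N6 is also bonded to a ring carbon bearing two methyl groups, and to N7, which carries the negative charge. N7 in turn is bonded to the carbonyl carbon of the ring, so the negative charge stands right next to a carbonyl group. Between the carbonyl carbon and the carbon with the two methyl groups lies a methylene group. The ring of this reactant holds three carbons and two nitrogens, five atoms in all. The second reactant is formaldehyde, whose C9 and O3 share a double bond; both of its hydrogens stand on C9. As drawn, from left to right, this step is a 1,3-dipolar cycloaddition of an azomethine imine to a carbonyl group. This way round is one of two ways in which these two partners could add; calculation alone does not settle which way such partners take in an experiment.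

Two bonds form as drawn, C1-C9 and N7-O3. Each new bond joins an end of the first reactant to an end of formaldehyde: the methylene end C1 goes to C9, and the nitrogen N7 goes to O3. C1-N6 drops to a single bond, and C9-O3 drops to a single bond. The new ring runs through N6, C1, C9, O3 and N7. The product holds two five-membered rings that share the nitrogen-nitrogen bond, and both nitrogens are neutral as drawn.

Following the path calls for a convention on energies and one on bonds. Here the level is B3LYP-D3(BJ)/def2-SVP in the gas phase, energies are told in electronic energy and a barrier is measured from the complex of the two partners, save where something else is named. The bond orders are of Wiberg's kind, in the IAO basis.

What do the distances C1-C9 and N7-O3 measure on the way up? Once 26% of the stretch of the path in which the bonds change lies behind, the electronic energy at B3LYP-D3(BJ)/def2-SVP in the gas phase has come to 14.0 kcal/mol above the complex of the two partners; C1-C9 measures 2.28 Å (bond order 0.20), N7-O3 measures 2.39 Å (0.09).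

Do these two bonds change together or one after the other? Along the path C1-C9 changes before N7-O3. C1-C9 is half changed at 45% of the stretch of the path in which the bonds change, and N7-O3 is half changed at 70% of that stretch. Along the path the bonds change in one stage.

Where does the transition state lie? The transition state comes at 56% of the stretch of the path in which the bonds change. The two forming bonds have made 52% of their change in bond order at the transition state, on average: by that measure (under 40% early, over 60% late) it is central; where it lies on the way, in per cent of the stretch, is another measure. At the transition state, N7-O3 is less advanced than C1-C9.

How high does the transition state stand? The climb to it comes out as a 22.4 kcal/mol barrier above the complex of the two partners, in electronic energy at B3LYP-D3(BJ)/def2-SVP in the gas phase. Beside it stands a 25.2 kcal/mol barrier above the complex of the two partners, in electronic energy at ωB97M-V/def2-TZVP//B3LYP-D3(BJ)/def2-SVP in the gas phase.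

Then N7-O3 and C1-C9 are the bonds to look at again: once 75% of the stretch of the path in which the bonds change lies behind, the electronic energy at B3LYP-D3(BJ)/def2-SVP in the gas phase has come to 21.6 kcal/mol above the complex of the two partners; C1-C9 measures 1.64 Å (bond order 0.85), N7-O3 measures 1.93 Å (0.49). The path goes on beyond the point at 75% of that stretch: the energy there is still 3.9 kcal/mol above the minimum at the product end of the path. The step has a 17.7 kcal/mol reaction energy between the minima at the two ends of the path, in electronic energy at B3LYP-D3(BJ)/def2-SVP in the gas phase.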